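In `C[S@:7]([CH2:1][C:3](c1cccc([N+](=O)[O-])c1)=[CH2:6])=[O:2]>>C[S:7][O:2][CH2:6][C:3](c1cccc([N+](=O)[O-])c1)=[CH2:1]`, the bond C6-O2 has to be made and the bond C1-S7 has to be broken.

The step drawn here, read from left to right, is a [2,3]-sigmatropic rearrangement of an allylic sulfoxide or selenoxide (the Mislow-Evans type).

What is the molecule on the left? It is an allylic sulfoxide. S7 carries a methyl group, the oxygen O2 on a drawn double bond, and the methylene carbon C1. C1 is joined by a single bond to C3, and C3 is joined by a double bond to the terminal methylene carbon C6. The third substituent on C3 is a phenyl ring with a nitro group meta to C3, and C3 bears no hydrogen. S7 is drawn as a stereocentre with a defined configuration.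

What is the molecule on the right? It is a sulfenate ester. S7 keeps its methyl group and now has just two neighbours, that methyl carbon and O2. O2 is bonded to the methylene carbon C6, and C6 is bonded to C3. The terminal methylene carbon of this molecule is C1. The drawing of this sulfur carries no stereocentre.

Which other drawn bonds differ between the two sides? C6-C3 drops to a single bond. C3-C1 rises to a double bond. S7-O2 drops to a single bond.

What shape do the reacting atoms take between the two sides? At the transition state, S7, O2, C6, C3 and C1 form a ring of five atoms.

Both levels are run on one set of geometries, from B3LYP-D3(BJ)/def2-SVP; the comparison is of electronic energies in the gas phase; reaction energies are differences between the reactant and the product, each at its lowest located minimum.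

The reaction energy of this step is -10.1 kcal/mol at B3LYP-D3(BJ)/def2-SVP, 2.7 kcal/mol at B3LYP-D3(BJ)/def2-TZVP; the shift is +12.8 kcal/mol; the reaction energy's sign turns between the two levels.

In this class, with 191 steps counted, the shift has its median at +11.6 kcal/mol; +6.4 kcal/mol to +13.1 kcal/mol holds eight of ten; this step, one of those counted, lies inside that span.

Given a further step of the class, its reaction energy at B3LYP-D3(BJ)/def2-SVP plus 11.6 kcal/mol stands for the one at B3LYP-D3(BJ)/def2-TZVP, usually to within 5.2 kcal/mol, as far as that span reaches from the median; the margin is on the shift between the two levels alone, not on how accurate either level is.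

For this step the rule yields -10.1 kcal/mol plus 11.6 kcal/mol, that is 1.5 kcal/mol; the calculation at B3LYP-D3(BJ)/def2-TZVP has 2.7 kcal/mol; the two values lie 1.2 kcal/mol apart, inside the margin; the rule aside, 12.8 kcal/mol separates the value at B3LYP-D3(BJ)/def2-SVP from the value at B3LYP-D3(BJ)/def2-TZVP.

How often such an estimate holds was counted on some computed cases of the class; for further cases it may hold less often.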